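`CO[C:5]1=[CH:7][CH:8]=[CH:6][C@@H:4]1[SiH3:1]>>CO[C@@:5]1([SiH3:1])[CH:7]=[CH:8][CH:6]=[CH:4]1`

`Cc1ccc([C:5]2=[CH:7][CH:8]=[CH:6][C@H:4]2[SiH3:1])cc1>>Cc1ccc([C@:5]2([SiH3:1])[CH:7]=[CH:8][CH:6]=[CH:4]2)cc1`

Read from left to right, both reactions drawn here are of one class: each is a [1,5]-sigmatropic shift of a silyl group around a cyclopentadiene ring.

The methoxy member and the 4-methylphenyl member share the same core: a ring of five carbons with two double bonds, carrying a silyl group that passes to the neighbouring ring carbon while the ring itself stays whole. In each starting material the silyl group and a hydrogen sit on C4, the ring carbon that has no double bond. C4 is bonded to C5 and C6, C5 is double-bonded to C7, and C8 is double-bonded to C6. The change at silicon is the same for both members: Si1-C5 forms and Si1-C4 breaks. The ring bonds change with it: C5-C7 drops to a single bond, C8-C6 drops to a single bond, C4-C6 rises to a double bond and C7-C8 rises to a double bond. The one group that differs sits on C5: a methoxy group, attached through its oxygen, in the methoxy member, and a 4-methylphenyl group, attached through a ring carbon, in the 4-methylphenyl member. That places it directly on the carbon that gains a bond to silicon, and next to C4, the carbon that loses one. In each product C5 is the saturated ring carbon and carries both the silyl group and the varied group, C4 is left with its hydrogen, and the ring again holds two double bonds.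

No lower barrier is named where the two lie within 1.0 kcal/mol; each structure is optimised at B3LYP-D3(BJ)/def2-SVP, and the harmonic frequencies are computed on it at the same level; the two barriers have the same kind of zero: the reactant at its lowest located minimum; every barrier below is computed at B3LYP-D3(BJ)/def2-SVP in the gas phase; 298.15 K and 1 atm, ideal gas, are the conditions of the free energies.

The methoxy member comes to a barrier of 20.9 kcal/mol in electronic energy, the 4-methylphenyl member to one of 17.0 kcal/mol, a gap of 3.9 kcal/mol with the 4-methylphenyl member as the lower.

The methoxy member's barrier stands at 21.2 kcal/mol and the 4-methylphenyl member's at 17.5 kcal/mol in free energy; the gap is 3.7 kcal/mol, and the lower barrier is the 4-methylphenyl member's.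

Going from electronic energy to free energy, the barrier of the methoxy member moves by +0.3 kcal/mol, that of the 4-methylphenyl member by +0.5 kcal/mol; the 4-methylphenyl member's barrier less the methoxy member's makes a gap of -3.9 kcal/mol before the change and of -3.7 kcal/mol after, a move of 0.2 kcal/mol.

Among 132 counted pairs that 107 reactions of the class form, 0.5 kcal/mol is the median size of a barrier's move and 0.3 kcal/mol that of a gap's; eight of ten gaps move by 0.6 kcal/mol or less; counted over the 98 pairs whose gap is called in electronic energy: the same order in free energy in 93, the other order in none, too close to call in 5; the count takes in this pair too.

For a further pair of this class, the gap in free energy is estimated as the gap in electronic energy, plus or minus 0.6 kcal/mol in eight cases of ten; a single barrier moves further, though by less than twice as much: 0.5 kcal/mol in the median against 0.3 kcal/mol; these numbers leave aside how near the harmonic treatment comes to the truth.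

Worked on this pair: a move of 0.2 kcal/mol, within the allowance of 0.6 kcal/mol; the pair's order holds: the 4-methylphenyl member has the lower barrier in electronic energy and in free energy.

How often such an estimate holds was counted on some computed cases of the class; for further cases it may hold less often.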